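`O=[C:1]1[CH2:6]/[C:7](=C/c2ccncc2)[O:4]1>>O=[C:1]=[CH2:6].C(c1ccncc1)=[C:7]=[O:4]`

`N#CC/C=[C:7]1/[CH2:6][C:1](=O)[O:4]1>>N#CCC=[C:7]=[O:4].O=[C:1]=[CH2:6]`

The pair shown is made of two reactions of a single class: each time, from left to right as drawn, a [2+2] cycloreversion of a 4-alkylidene beta-lactone to two ketenes.

The 4-pyridyl member and the cyanomethyl member share one frame: the left-hand side is a single molecule, a four-membered lactone ring with a carbonyl group and an exocyclic carbon-carbon double bond, and the right-hand side is two separate ketenes. The ring atoms are C1, the carbonyl carbon; C6, the ring methylene; C7, the carbon that bears the exocyclic double bond; and O4, the ring oxygen between C7 and C1. On the right-hand side, C6-C7 and C1-O4 are gone. C6-C1 rises to a double bond, and C1 and C6 form the unsubstituted ketene. O4-C7 rises to a double bond, and C7 is the central carbon of the substituted ketene. The one group that is changed is the substituent on the exocyclic carbon, the atom double-bonded to C7: a pyridine ring joined through the position opposite its nitrogen in the 4-pyridyl member, and a cyanomethyl group joined through its methylene carbon in the cyanomethyl member. On the left-hand side, this group stands one atom away from C7, outside the ring. On the right-hand side, it stands on the terminal carbon of the substituted ketene, next to C7.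

Neither the kind of energy nor the medium changes: each number is an electronic reaction energy in the gas phase; two reaction energies within 1.0 kcal/mol of each other are too close to call; otherwise the more negative one is named as the lower; the same structures, those optimised at B3LYP-D3(BJ)/def2-SVP, are used at both levels; one definition serves both members: right-hand side less left-hand side, taken between the separate, relaxed molecules of the two sides.

The 4-pyridyl member has a reaction energy of 28.1 kcal/mol at B3LYP-D3(BJ)/def2-SVP, the cyanomethyl member one of 29.8 kcal/mol: a difference of 1.7 kcal/mol, and the 4-pyridyl member lies lower.

The 4-pyridyl member's reaction energy at ωB97M-V/def2-TZVP amounts to 27.3 kcal/mol, the cyanomethyl member's to 29.7 kcal/mol: the 4-pyridyl member is lower in reaction energy by 2.4 kcal/mol.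

Subtracting the 4-pyridyl member's reaction energy from the cyanomethyl member's gives the energy of a formal exchange: the cyanomethyl member's reaction forwards, the 4-pyridyl member's backwards.

From B3LYP-D3(BJ)/def2-SVP to ωB97M-V/def2-TZVP, -0.8 kcal/mol is the shift of the 4-pyridyl member's reaction energy and -0.1 kcal/mol that of the cyanomethyl member's; with its sign, the difference is +1.7 kcal/mol before and +2.4 kcal/mol after the change, 0.7 kcal/mol apart.

From 41 reactions of this class 40 pairs were formed and counted: signs aside, the median is 0.3 kcal/mol for a reaction energy's shift and 0.3 kcal/mol for a difference's change, and 0.6 kcal/mol bounds the change in eight pairs out of ten; ranking is possible at B3LYP-D3(BJ)/def2-SVP for 34 pairs: at ωB97M-V/def2-TZVP the ranking comes out the same in 33, opposite in none, too close to call in 1; the pairs counted for the class include this pair.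

On a further pair from this class, the difference at ωB97M-V/def2-TZVP can be put equal to the one at B3LYP-D3(BJ)/def2-SVP, a rule that is off by 0.6 kcal/mol or less eight times out of ten; the ranking is kept in 33 of 34 ranked pairs; for a single reaction energy the median shift, 0.3 kcal/mol, is not above the 0.3 kcal/mol by which a difference changes; agreement between the two settings is counted; the accuracy of either level is a separate matter.

Held against that rule, this pair's difference changes by 0.7 kcal/mol, outside the rule's 0.6 kcal/mol; the 4-pyridyl member stays the lower member, at B3LYP-D3(BJ)/def2-SVP and at ωB97M-V/def2-TZVP.

How often such an estimate holds was counted on some computed cases of the class; for further cases it may hold less often.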